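`Clc1ccc([N:1]=[N+:6]=[N-:4])cc1.O=[N+]([O-])[CH:8]=[CH2:5]`

Two bonds have to be made, N1-C5 and N4-C8, in the step `Clc1ccc([N:1]=[N+:6]=[N-:4])cc1.O=[N+]([O-])[CH:8]=[CH2:5]>>O=[N+]([O-])[C@@H:8]1[N:4]=[N:6][N:1](c2ccc(Cl)cc2)[CH2:5]1`. Each joins one of the outer nitrogens of the azide to one of the two alkene carbons. N1 is the nitrogen that carries the aromatic ring, with the chlorine para to it. N4 is the terminal nitrogen, formally negative in the drawing, and N6 stands between them with the formal positive charge. On the other partner, C8 bears the nitro group and C5 is the methylene end. As drawn, the methylene end goes to the nitrogen bearing the ring, and the carbon bearing the nitro group goes to the terminal nitrogen. C5-C8 drops to a single bond, and so does N1-N6. No atom leaves either partner, and every atom of both reactants reappears in the product. N6 stays bonded to both N1 and N4, the aromatic ring stays on N1, and the nitro group stays on C8. The drawn product also carries a defined stereocentre at C8. Its new ring has five members, three nitrogens and two carbons.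

As drawn, from left to right, this step is a 1,3-dipolar cycloaddition of an azide to an alkene.

The drawing leaves three matters open: the place of the transition state on the path, the progress of the bond changes there, and the height of the barrier. What follows is electronic energy at B3LYP-D3(BJ)/def2-SVP in the gas phase, with each barrier counted from the complex of the two partners, wherever nothing else is named. Bond orders are Wiberg bond orders in the IAO basis.

The atoms to watch along the path are N1 and C5 on one side, N4 and C8 on the other. 26% of the way along the stretch of the path in which the bonds change, the electronic energy at B3LYP-D3(BJ)/def2-SVP in the gas phase lies 13.4 kcal/mol above the complex of the two partners; N1-C5 measures 2.23 Å (bond order 0.19), N4-C8 measures 2.40 Å (0.13).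

Where does the transition state lie? The transition state comes at 46% of the stretch of the path in which the bonds change.

How far have the bond changes come there? Judged by how far the bond changes have come at the transition state, 37% on average (under 40% early, over 60% late), the transition state is early; the per cent of the stretch says where it lies on the way, which is another measure.

How high is the barrier? The calculation gives a 17.1 kcal/mol barrier at B3LYP-D3(BJ)/def2-SVP in the gas phase, in electronic energy, above the complex of the two partners. Beside it stands a 20.0 kcal/mol barrier at ωB97M-V/def2-TZVP//B3LYP-D3(BJ)/def2-SVP in the gas phase, in electronic energy, above the complex of the two partners. The path runs in one stage.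

The pair to read once more is N1-C5 and N4-C8. 97% of the way along the stretch of the path in which the bonds change, the electronic energy at B3LYP-D3(BJ)/def2-SVP in the gas phase lies 10.9 kcal/mol below the complex of the two partners; N1-C5 measures 1.52 Å (bond order 0.92), N4-C8 measures 1.62 Å (0.90). From the point at 97% of that stretch the energy has 9.2 kcal/mol yet to fall to the minimum at the product end of the path. The step carries a reaction energy of -20.1 kcal/mol at B3LYP-D3(BJ)/def2-SVP in the gas phase, in electronic energy, between the minima at the two ends of the path.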